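I start with the two molecules as drawn. The azide is `C=C[N:8]=[N+:1]=[N-:7]`. A vinyl group sits on N8, N1 is the central nitrogen, and N7 is the terminal nitrogen with nothing further on it. The alkyne is `COC(OC)[C:3]#[CH:6]`. C6 carries a hydrogen, and C3 carries the dimethoxymethyl group, whose carbon holds two oxygens. Each reacting end of the alkyne can go to either end of the azide, and that is the whole fork.

I write out one orientation: `C=C[N:8]=[N+:1]=[N-:7].COC(OC)[C:3]#[CH:6]>>C=C[n:8]1[n:1][n:7][cH:6][c:3]1C(OC)OC`. Here N8-C3 forms and N7-C6 forms. I call this the path with the substituted carbon at the substituted nitrogen. Its product is `C=Cn1nncc1C(OC)OC`, with the dimethoxymethyl group on the ring carbon bonded to the vinyl-bearing nitrogen. I write out the other orientation: `C=C[N:8]=[N+:1]=[N-:7].COC(OC)[C:3]#[CH:6]>>C=C[n:8]1[n:1][n:7][c:3](C(OC)OC)[cH:6]1`. Here N8-C6 forms and N7-C3 forms. I call this the path with the substituted carbon at the terminal nitrogen. Its product is `C=C[n:8]1[cH:6][c:3](C(OC)OC)[n:7][n:1]1`, and C6 now stands between C3 and N8. Two bonds form on each path. Each product has a ring of five atoms.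

Before any number, I set down what a forecaster would say from the structures alone. One would expect the vinyl group and the branched dimethoxymethyl group to get in each other's way when C3 comes to N8. The forecaster reasoned that C3 coming to N7 would keep them apart. It mistook N7 for the more nucleophilic end, which in an azide is the substituted nitrogen, here N8. The forecaster argued that the two oxygens would draw electron density from C3 and, probably mistakenly, that C3 would be the more electrophilic end of the alkyne; that end is more likely C6. On those premises, it thought that these two effects would point the same way. The forecaster expected that the path with C3 at N7 would have the lower barrier. The forecaster judged that the dimethoxymethyl group would be a moderate acceptor and that the gap would not be large.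

Unless the sentence names something else, read every energy as electronic energy at ωB97M-V/def2-TZVP on geometries from B3LYP-D3(BJ)/def2-SVP in the gas phase and every barrier as measured from the separated molecules. The blind forecast that the substituted carbon at terminal nitrogen path would have the lower barrier does not hold: the barrier in electronic energy above the separated molecules at ωB97M-V/def2-TZVP//B3LYP-D3(BJ)/def2-SVP in the gas phase on the substituted carbon at terminal nitrogen path, 19.6 kcal/mol, is higher than that on the substituted carbon at substituted nitrogen path, 17.3 kcal/mol. On the size of the gap, the blind forecast of 1.5 kcal/mol for the gap by which the substituted carbon at terminal nitrogen path would lie below the other, both barriers taken in electronic energy above the separated molecules at ωB97M-V/def2-TZVP//B3LYP-D3(BJ)/def2-SVP in the gas phase, came out 3.8 kcal/mol too large.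

Now I go to the saddle point of each path, taking the orientation with C3 on N8. There I find N8-C3 at 2.22 Å and N7-C6 at 2.15 Å at the transition state of the substituted carbon at substituted nitrogen path. I turn to the other orientation. Its saddle point has N8-C6 at 2.21 Å and N7-C3 at 2.15 Å at the transition state of the substituted carbon at terminal nitrogen path.

I commit to the energies now. The barrier in electronic energy above the separated molecules at ωB97M-V/def2-TZVP//B3LYP-D3(BJ)/def2-SVP in the gas phase of the substituted carbon at terminal nitrogen path lies 2.3 kcal/mol above that of the substituted carbon at substituted nitrogen path. The substituted carbon at substituted nitrogen path is favoured over the substituted carbon at terminal nitrogen path, of the paths computed.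

What separates the two saddle points? I need a measure of progress, and the bond orders are of Wiberg's kind, in the IAO basis, at B3LYP-D3(BJ)/def2-SVP. At the transition state of the substituted carbon at substituted nitrogen path, N7-C6 and N8-C3 are about equally far along. N7-C3 and N8-C6 are about equally far along at the transition state of the substituted carbon at terminal nitrogen path. Where on the way from reactants to product do these structures stand? The transition state is early in both paths. And the two paths side by side? The two paths are about the same in the mean share of their change in bond order that the two forming bonds have made and the synchronicity, all at the transition state.

I move to the far end of each path, the two ring products. The reaction energy in electronic energy between the separate, relaxed molecules of the two sides at ωB97M-V/def2-TZVP//B3LYP-D3(BJ)/def2-SVP in the gas phase on the substituted carbon at substituted nitrogen path, -75.3 kcal/mol, and that on the substituted carbon at terminal nitrogen path, -75.2 kcal/mol, are about the same.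

One comparison of the barriers remains. The barrier in electronic energy above the separated molecules at B3LYP-D3(BJ)/def2-SVP in the gas phase on the substituted carbon at substituted nitrogen path, 10.3 kcal/mol, is lower than that on the substituted carbon at terminal nitrogen path, 13.3 kcal/mol.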